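Bonds to track in `n1(c2c(cc1)cccc2)-c1c[n:2]c2oc(-c3ccccc3)nn2c1=O.c1cc(ccc1F)[CH2:3][Br:4]>>c1c(F)ccc([CH2:3][n+:2]2c3oc(nn3c(c(-n3ccc4ccccc34)c2)=O)-c2ccccc2)c1.[Br-:4]`: N2-C3 forms, C3-Br4 breaks. The drawing shows a halide displacement at carbon by the ring nitrogen of a pyridine-type ring. In the substrate N2 is a neutral ring nitrogen, bonded to a ring carbon on each side. C3 is the methylene carbon of the fluorobenzyl bromide, bonded to Br4 and to the fluorinated benzene ring. In the product N2 carries the fluorobenzyl group and a formal positive charge, and Br4 stands alone as bromide. So two neutral molecules on the left give a cation and an anion on the right. Everything else in both molecules keeps its bonds.

Open questions for these notes: how high is the barrier of this step? What does that figure become when the kind of energy changes? And what does it become when the count has a different zero?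

Convention for everything below: counting starts at the separate molecules, in gas-phase electronic energy, if nothing else is said. The source of the energies and structures is OrbMol v2, which is a neural network potential. The saddle point of this step stands at a 29.8 kcal/mol barrier in electronic energy above the isolated molecules. One initial conformer stands behind the barrier.

Now the kind of energy, going from the bare electronic energy to the free energy. Low modes after Grimme: each vibration's entropy lies between that of a harmonic oscillator and that of a free rotor, the softer the vibration the closer to the rotor, while zero-point energy and enthalpy stay harmonic. For this step, the barrier counted from the isolated molecules grows by 14.9 kcal/mol when free energy (low modes treated after Grimme, 1 atm and 298 K) replaces electronic energy. The figure in that kind of energy comes out as a 44.7 kcal/mol barrier in free energy above the separated molecules.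

Then the zero. From where is the barrier counted? For two partners there are two answers, and each gets its own number. The electronic barrier is 6.4 kcal/mol higher from the complex of both partners than from the separate molecules. On that count the step carries a 36.2 kcal/mol barrier in electronic energy above the complex of the two partners. Beside it stands a 37.7 kcal/mol barrier in free energy above the two partners' complex. The potential stands in for ωB97M-V in def2-TZVPD.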